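`C[C:2]#[N+:6][CH2-:3].O=[N+]([O-])c1ccc([C:8]#[CH:7])cc1>>C[C:2]1=[N:6][CH2:3][C:8](c2ccc([N+](=O)[O-])cc2)=[CH:7]1`

`C[C:2]#[N+:6][CH2-:3].CC(C)[C:8]#[CH:7]>>CC(C)[C:8]1=[CH:7][C:2](C)=[N:6][CH2:3]1`

The pair shown is made of two reactions of a single class: each time, from left to right as drawn, a 1,3-dipolar cycloaddition of a nitrile ylide to an alkyne.

The 4-nitrophenyl member and the isopropyl member have one and the same nitrile ylide on the left-hand side: a methyl group on C2, a triple bond from C2 to N6, and a single bond from N6 to the methylene carbon C3, with a formal positive charge on N6 and a formal negative charge on C3. The other molecule on the left is, in each member, a terminal alkyne, with a hydrogen on C7 and the varied group on C8. The right-hand side of each reaction is one molecule with a five-membered ring. Its ring runs from C2 through N6, C3, C8 and C7 back to C2. Two bonds are new on the right: C2-C7 forms and C3-C8 forms. C7-C8 drops to a double bond, N6 is joined to C2 by a double bond, and the formal charges on N6 and C3 are gone. The one group that is changed is a 4-nitrophenyl group in the 4-nitrophenyl member and an isopropyl group in the isopropyl member. On both sides it stands directly on C8, an atom whose bonds change. On the right, C8 is a ring carbon that carries this group. In the 4-nitrophenyl member, the nitro group lies further off, at the position of the benzene ring opposite C8. In the isopropyl member, the two methyl groups lie further off, on the carbon bonded to C8.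

Reaction energies are ranked with their signs, the more negative being the lower, and not ranked at 1.0 kcal/mol or less apart; the same structures, those optimised in the gas phase, are used in both media; what is compared throughout is the electronic reaction energy at B3LYP-D3(BJ)/def2-SVP; either member's reaction energy is a difference between the separate, relaxed molecules of the two sides: right-hand side less left-hand side.

In the gas phase the reaction energy of the 4-nitrophenyl member is -95.0 kcal/mol and that of the isopropyl member -93.2 kcal/mol; the difference comes to 1.8 kcal/mol, and the lower value belongs to the 4-nitrophenyl member.

For the reaction energy in a conductor-like polarizable continuum model of toluene the calculation returns -95.1 kcal/mol for the 4-nitrophenyl member and -92.8 kcal/mol for the isopropyl member; the difference comes to 2.3 kcal/mol, and the lower value belongs to the 4-nitrophenyl member.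

On paper, the isopropyl member's reaction forwards and the 4-nitrophenyl member's backwards add up to an exchange, whose energy is the isopropyl member's reaction energy less the 4-nitrophenyl member's.

The shifts from the gas phase to the conductor-like model of toluene are -0.1 kcal/mol (the 4-nitrophenyl member) and +0.4 kcal/mol (the isopropyl member); that takes the difference from +1.8 kcal/mol to +2.3 kcal/mol: a change of 0.5 kcal/mol.

For this class the count runs over 330 pairs, which draw on 305 reactions: the median sizes are 0.6 kcal/mol for the shift of a reaction energy and 0.2 kcal/mol for the change of a difference; in eight pairs out of ten the change stays at 0.3 kcal/mol or less; of 193 pairs with a lower member in the gas phase, that member is still the lower in the conductor-like model of toluene in 183, the other one in none, and the call is too close in 10; this pair is one of the pairs counted for the class.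

For a pair of the class that was not counted, the difference in the gas phase serves as the estimate in the conductor-like model of toluene, to within 0.3 kcal/mol eight times out of ten; in 183 of the 193 ranked pairs the lower member stays the same; single reaction energies are shifted at least twice as much, 0.6 kcal/mol against 0.2 kcal/mol in the median; agreement between the two settings is counted; the accuracy of the continuum model is a separate matter.

This pair: a change of 0.5 kcal/mol in the difference, outside the 0.3 kcal/mol that covers eight pairs in ten; and the 4-nitrophenyl member keeps the lower reaction energy from the gas phase to the conductor-like model of toluene.

How often such an estimate holds was counted on some computed cases of the class; for further cases it may hold less often.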